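`C[CH-:9][S@@+:1](C)[C:6](C)(C)[CH3:2]`

The bonds H2-C9, H2-C2 and C6-S1 have to be made or broken in the reaction as drawn: `C[CH-:9][S@@+:1](C)[C:6](C)(C)[CH3:2]>>C[CH2:9][S:1]C.C[C:6](C)=[CH2:2]`. The step drawn here, read from left to right, is an alpha',beta elimination of a free sulfonium ylide over five centres, the ylide carbon taking the beta hydrogen, giving an alkene and a sulfide. H2-C9 forms, while H2-C2 and C6-S1 break. The reactant is one molecule, a sulfonium ylide. S1 carries the formal positive charge and bears a methyl group, the ylide carbon C9 and the tertiary carbon C6 of a tert-butyl group. C9 carries the formal negative charge, a methyl group and one hydrogen. C6 bears two methyl groups and the methyl carbon C2, and H2 is one of the hydrogens on C2. The products are two neutral molecules: in ethyl methyl sulfide, C9 now bears the former H2 and S1 is an uncharged sulfide sulfur, and in isobutene, C2-C6 rises to a double bond. Gas phase, electronic energies, barriers from the reactant at its lowest located minimum; the geometries come from B3LYP-D3(BJ)/def2-SVP. +0.9 kcal/mol: by so much this step's barrier moves from B3LYP/def2-SVP, 8.5 kcal/mol, to B3LYP-D3(BJ)/def2-SVP, 9.4 kcal/mol. The median move among 62 steps of its class computed alike is +0.2 kcal/mol; between -0.9 kcal/mol and +0.8 kcal/mol fall eight of ten moves: this step lies over the upper end of that span. A small median move, +0.2 kcal/mol: the allowance is what to mind; what carries over to a next step computed alike is the barrier at B3LYP/def2-SVP plus the class's median, with an allowance of 1.1 kcal/mol, as an estimate of the barrier at B3LYP-D3(BJ)/def2-SVP: the sum lay that near in eight of ten or more of the steps counted. If nothing is added, this step's barrier at B3LYP/def2-SVP is 0.9 kcal/mol off the one at B3LYP-D3(BJ)/def2-SVP; the sum with the median is 8.7 kcal/mol, 0.7 kcal/mol the distance left: within the allowance; the allowance is the greater distance from the median to an end of the span, so a step past the end nearer the median may still lie within it. The 62 steps counted include this step. This step's barrier is better taken from ωB97M-V/def2-TZVP, which on the same geometries gives 18.9 kcal/mol.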